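Student: Two computed steps have been laid end to end, from an open-chain amino aldehyde to a four-membered cyclic ether; what changes in each step, and how high are the saddle points?

Tutor: Let us look at the first structure as drawn, with nothing changed. It is `CC(C)[C@H](N)C=O`, and with labels on the atoms that take part it is written `C[CH:4]([CH3:6])[C@H:7](N)[CH:8]=[O:9]`. C7 is the stereocentre in the middle: it bears the amino group and one hydrogen, and its two carbon neighbours are C8 and C4. C8 is the aldehyde carbon, double-bonded to O9. C4 is the branching carbon of an isopropyl group; of its two methyl groups one is labelled C6 and one has no label. There is no ring in this molecule.

An atom keeps its label through the whole chain. Among like atoms of a molecule, which one carries a label on is our convention, no finding. From the first structure to the last, by the labels: C6-C8 and O9-C4 are there at the end and were not at the start; C4-C6 was there at the start and is not at the end; C7-C8 breaks and forms again on the way.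

That leaves the questions for each step in turn. What stands between the two ends? Where are the atoms at each saddle point, and how high does each saddle point lie?

Take the first step. In step 1 C6-C8 forms and C7-C8 and C4-C6 break. Read that against the drawing. The methyl carbon C6 sits on C4 in the reactant and on C8 in the product. C7 and C8 are bonded in the reactant and belong to two separate molecules in the product. So the product side holds two molecules. They are `C/C=C/N`, with labels `C/[CH:4]=[CH:7]/N`, and `CC=O`, with labels `[O:9]=[CH:8][CH3:6]`. The nitrogen-bearing product has the amino group on C7 and the unlabelled methyl group on C4, on opposite sides of the double bond as drawn. C7-C4 rises to a double bond. The other product is an aldehyde of two carbons: C8, double-bonded to its oxygen, now carries the methyl carbon C6.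

What does the picture at the saddle point show? The reacting atoms C4, C6, C8 and C7 form a ring of four atoms there. The optimised geometry has 1.89 Å for C6-C8 and 1.67 Å for C7-C8 and 2.28 Å for C4-C6 at the saddle point of step 1. For the bond orders a definition is needed: by bond order is meant the Wiberg bond order in the IAO basis, by charge the IAO charge, at B3LYP-D3(BJ)/def2-SVP on the data set's geometries. On that scale the three bonds that form or break appear with a C6-C8 bond order of 0.58 at the saddle point of step 1, a C7-C8 bond order of 0.72 and a C4-C6 bond order of 0.28. The fourth edge of the ring comes with a C7-C4 bond order of 1.13.

How high is this saddle point? What is given here are electronic energies, without zero-point or thermal corrections, at B3LYP-D3/TZVP in the gas phase, and a barrier counts from the side before its step, each molecule optimised on its own. Energies: the RGD1 data set's own, at B3LYP-D3/TZVP; bond orders and charges: ours, at B3LYP-D3(BJ)/def2-SVP on its geometries; the set tied each saddle point to its reaction by a trained classifier and reports no path followed from any of them at a DFT level. The calculation finds a barrier of 85.1 kcal/mol for step 1. The two products come out with a reaction energy of 16.8 kcal/mol for step 1. For the way back there is a reverse barrier of 68.3 kcal/mol for step 1.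

Now the second step, whose reactant side is the pair just drawn. In step 2 C8-C7 and O9-C4 form. Each of the two molecules offers a double bond, and each atom of one is joined to an atom of the other: C8 to C7, O9 to C4. So a ring closes. The product is one molecule, `C[C@@H]1O[C@H](C)[C@H]1N`, with labels `C[C@@H:4]1[O:9][C@H:8]([CH3:6])[C@H:7]1N`. It holds a four-membered ring of one oxygen and three carbons. Going round it one meets C4, O9, C8 and C7. C7-C4 drops to a single bond, and C8-O9 drops to a single bond. C4 and C8 each carry a methyl group, and C7 carries the amino group. All three ring carbons are stereocentres as drawn.

At the saddle point of the second step the reacting atoms form a ring of four atoms. How far apart are the two pairs of atoms that are bonded in the product? The computed geometry has 1.86 Å for C8-C7 and 2.13 Å for O9-C4 at the saddle point of step 2. The two new bonds appear there with a C8-C7 bond order of 0.53 and an O9-C4 bond order of 0.30. The other two edges of the ring come with a C7-C4 bond order of 1.21 and a C8-O9 bond order of 1.24.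

And the height? The computed result is a barrier of 58.5 kcal/mol for step 2. Product set against reactants, there is a reaction energy of -0.8 kcal/mol for step 2. The reverse reaction meets a reverse barrier of 59.3 kcal/mol for step 2.

With the last side reached, the two steps can be set on one scale. The numbers do not say that a molecule would take this road: the data set holds each step as an entry of its own, and the joining is ours: one entry's product side is the next entry's reactant side, and its energies in the two entries agree within 0.05 kcal/mol. On the last side: the end of this chain lies 16.0 kcal/mol above the starting molecule. On the top of the profile: the saddle point of step 1, 85.1 kcal/mol above the starting molecule, is the highest point of this chain. On the two steps side by side: judged by electronic energy, step 1 is the slowest step of this chain: its barrier, 85.1 kcal/mol, is the largest, and it is also the largest rise to any later saddle point. And on the second saddle point: the saddle point of step 2 lies 75.3 kcal/mol above the starting molecule: the products of step 1 lie 16.8 kcal/mol above the starting molecule, and step 2's barrier of 58.5 kcal/mol comes on top of that.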